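Keep this drawing in front of you, with its labelled atoms: `N#Cc1ccc([N:2]=[N+:1]=[N-:5])cc1.C[C:6]#[C:3]c1ccoc1>>C[c:6]1[n:5][n:1][n:2](-c2ccc(C#N)cc2)[c:3]1-c1ccoc1`. The forecaster thought that the substituents would decide how the two new bonds close. As drawn, from left to right, this step is a 1,3-dipolar cycloaddition of an azide to an alkyne. Partner A is `N#Cc1ccc([N:2]=[N+:1]=[N-:5])cc1`, which bears N1, N2 and N5, and partner B is `C[C:6]#[C:3]c1ccoc1`, which bears C3 and C6. Now read the labels with me. N2 carries the aryl ring with the cyano group, and N5 is the terminal nitrogen. C3 carries the furan ring, and C6 carries the methyl group. Two bonds must form, N2-C3 and N5-C6. The product holds a five-membered ring.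

How should the substituents act? The forecaster reasoned that the cyano group would pull electron density out of partner A, and it reasoned that N5 would become the more electrophilic end. It thought that the furan ring would push density through the triple bond onto C6, and it thought, probably mistakenly, that the methyl group would help (a methyl group on C6 tends to push density towards C3 instead). What should that do to the two contacts? The best early orbital contact should lie between N5 and C6. The forecaster reasoned that the two rings at N2 and C3 would push each other apart, and it expected N2-C3 to stay the longer contact.

How high should the climb be? The forecaster reasoned that the azide would have to bend and the alkyne would have to distort. It thought that bringing two molecules together would cost considerable entropy. It judged that the internal alkyne would add to the cost, and it expected only limited electronic relief from the pairing of the two partners.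

And the look of the saddle point? The forecaster pictured both forming bonds at nearly equal stretch, and it expected the ring to be part-way closed. It concluded that the transition state would sit central between reactants and product.

That is the whole forecast, so now you open the calculation. Take the frontier orbitals of the two partners. The calculation places the HOMO of partner B at -6.1 eV at B3LYP-D3(BJ)/def2-SVP and the LUMO of partner A at -2.1 eV at B3LYP-D3(BJ)/def2-SVP. The gap from the HOMO of partner B to the LUMO of partner A at B3LYP-D3(BJ)/def2-SVP, 4.0 eV, is smaller than the gap from the HOMO of partner A to the LUMO of partner B at B3LYP-D3(BJ)/def2-SVP, 6.6 eV.

Now the height of the climb. The level is PBE0-D3(BJ)/def2-TZVP//B3LYP-D3(BJ)/def2-SVP in the gas phase, the energies are given in free energy (low modes after Grimme, 1 atm) and a barrier is counted from the separated molecules, unless something else is named. The calculation gives a 31.1 kcal/mol barrier at PBE0-D3(BJ)/def2-TZVP//B3LYP-D3(BJ)/def2-SVP in the gas phase, in free energy (low modes after Grimme, 1 atm), above the separated molecules. The blind forecast of 35.0 kcal/mol for the barrier in free energy (low modes after Grimme, 1 atm) above the separated molecules at PBE0-D3(BJ)/def2-TZVP//B3LYP-D3(BJ)/def2-SVP in the gas phase lies 3.9 kcal/mol over the calculated value. And the step as a whole? Here you have a -51.1 kcal/mol reaction energy at PBE0-D3(BJ)/def2-TZVP//B3LYP-D3(BJ)/def2-SVP in the gas phase, in free energy (low modes after Grimme, 1 atm), between the separate, relaxed molecules of the two sides.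

What connects the two ends? The path runs in one stage, and the saddle point has a single imaginary frequency of 383i cm-1. Go to the contact at the aryl ring, where the optimised structure has N2-C3 at 2.34 Å at the transition state. The forecast of 2.30 Å for N2-C3 is 0.04 Å shorter than the calculated value and counts as a hit. At the methyl end, the same structure has N5-C6 at 2.07 Å. The forecast of 2.15 Å for N5-C6 is 0.08 Å longer than the calculated value and counts as a hit. For scale, the product has N2-C3 at 1.38 Å at the product end of the path and N5-C6 at 1.37 Å.

And the motion across the saddle point? Of the stretching of the two forming bonds in the imaginary mode, N2-C3 makes up 26%, and of the stretching of the two forming bonds in the imaginary mode, N5-C6 makes up 74%.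

Lengths are one measure, and bonding is another. For that measure, the charges are IAO charges and the bond orders are of Wiberg's kind, in the IAO basis, at B3LYP-D3(BJ)/def2-SVP. The two forming bonds carry an N2-C3 bond order of 0.20 at the transition state and an N5-C6 bond order of 0.35. In the same structure, partner A has an N1-N5 bond order of 2.10, and partner B has a C3-C6 bond order of 2.40. N2-C3 has covered 17% of the way to its product bond order, and N5-C6 has covered 26% of the way to its product bond order. The two forming bonds have made 22% of their change in bond order on average. The blind forecast that the transition state would be central does not hold: the transition state is early.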